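Student: When these two molecules join into the ring, where on the way does the top of the barrier lie, and what do the two new bonds look like there?

Start with what the drawings show. One partner is `C/[N+:4]([CH2-:8])=[CH:9]/C#N`. Its nitrogen N4 bears a formal positive charge and a methyl group. On one side of N4 stands the methylene carbon C8, drawn with a formal negative charge and carrying only hydrogens. On the other side stands C9, drawn with a double bond to N4, and C9 carries a cyano group. The other partner is `N#CC[CH:3]=[CH2:5]`. Its double bond joins C3 and C5. C5 is the unsubstituted methylene end, and C3 carries a cyanomethyl group, that is, a methylene carbon with a cyano group on it.

The product is `C[N:4]1[CH2:8][CH2:5][C@@H:3](CC#N)[C@@H:9]1C#N`, a saturated ring of five atoms made of one nitrogen and four carbons. Reading around it tells you what has to happen. C9-C3 forms, which puts the two carbons with the cyano-bearing groups next to each other. C8-C5 forms, which joins the two methylene ends. C3-C5 drops to a single bond, and so does N4-C9. The shape of the transition state is endo.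

That leaves open questions. Is there an intermediate with only one new bond on the way? Where on the path does the transition state lie? How high is it? How long are the two new bonds at each place?

Two conventions come next. For the bonds, bond orders are Wiberg bond orders in the IAO basis. For the energies, unless something else is named, an energy here is an electronic energy at B3LYP-D3(BJ)/def2-SVP in the gas phase, and a barrier is counted from the complex of the two partners.

On the question of an intermediate, the path has a single stage.

Now walk along the path and look at the two carbon-carbon contacts on the climb, the one between the substituted carbons and the one between the methylene ends. The calculation finds that 26% into the stretch of the path in which the bonds change, the electronic energy at B3LYP-D3(BJ)/def2-SVP in the gas phase stands at 6.5 kcal/mol above the complex of the two partners; C9-C3 is 2.67 Å long (bond order 0.14), C8-C5 is 2.44 Å long (0.19).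

Next comes the top. As for its place, the transition state comes at 39% of the stretch of the path in which the bonds change, and judged by how far the bond changes have come, the transition state is early. At the top the path's own energy corresponds to a barrier of 8.0 kcal/mol in electronic energy above the complex of the two partners at B3LYP-D3(BJ)/def2-SVP in the gas phase. A single-point energy on the same geometry yields a barrier of 10.0 kcal/mol in electronic energy above the complex of the two partners at ωB97M-V/def2-TZVP//B3LYP-D3(BJ)/def2-SVP in the gas phase.

You also asked how the two bonds stand along the way. For one of them, C8-C5 is half changed at 48% of the stretch of the path in which the bonds change. For the other, C9-C3 is half changed at 58% of that stretch.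

Finally look at the product end, where the ring is closing, and read the same two contacts and the energy once again. In the computed path, 96% into the stretch of the path in which the bonds change, the electronic energy at B3LYP-D3(BJ)/def2-SVP in the gas phase stands at 35.0 kcal/mol below the complex of the two partners; C9-C3 is 1.76 Å long (bond order 0.86), C8-C5 is 1.57 Å long (0.97).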